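Let us look at what stands on the board: `[H]/N=[C:6](\C)[N:9](C)[CH:7]=[CH2:4].[H][H]>>[H]/N=[CH:6]\C.C/[N:9]=[CH:7]/[CH3:4]`. C6 carries a methyl group and the imine nitrogen with its hydrogen, and it is joined to N9. N9 carries a methyl group of its own and a vinyl group, with C7 attached to N9 and C4 as the methylene end. The second molecule is plain hydrogen, Ha-Hb, with nothing else on it.

Now we read across the arrow. C6-Hb forms and C4-Ha forms, so each end of the hydrogen molecule finds a carbon. Ha-Hb breaks and N9-C6 breaks. C7-N9 rises to a double bond and C4-C7 drops to a single bond. The two molecules on the left give two others on the right, `[H]/N=C\C` and `C/C=N/C`.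

In the calculation, the reacting atoms at the saddle point form a ring of six atoms: C6, Hb, Ha, C4, C7 and N9. That saddle point and the minima on both sides were optimised at B3LYP-D3(BJ)/def2-SVP, and every other level we take up here is a single point on those geometries. How high does the saddle point lie? How far apart do the levels put it? And what does each level give for the reaction energy?

The level is B3LYP-D3(BJ)/def2-SVP in the gas phase and the energies are given in electronic energy, unless something else is named; a barrier is counted from the separated molecules. We begin where the geometries were found, and the calculation gives a barrier of 54.9 kcal/mol in electronic energy above the separated molecules at B3LYP-D3(BJ)/def2-SVP in the gas phase. For the overall step we note a reaction energy of -2.4 kcal/mol in electronic energy between the separate, relaxed molecules of the two sides at B3LYP-D3(BJ)/def2-SVP in the gas phase.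

Now we leave the dispersion term out and touch nothing else in the method. What does the step cost then? The calculation arrives at a barrier of 57.7 kcal/mol in electronic energy above the separated molecules at B3LYP/def2-SVP//B3LYP-D3(BJ)/def2-SVP in the gas phase. The overall step comes out with a reaction energy of -7.0 kcal/mol in electronic energy between the separate, relaxed molecules of the two sides at B3LYP/def2-SVP//B3LYP-D3(BJ)/def2-SVP in the gas phase. At B3LYP-D3(BJ)/def2-SVP, in electronic energy, the D3(BJ) dispersion term lowers the barrier, counted from the separated molecules, by 2.8 kcal/mol.

Next on the board is M06-2X/def2-TZVP, with both a new functional and a new basis set. What does the step cost on this footing? Computed this way, the step has a barrier of 62.2 kcal/mol in electronic energy above the separated molecules at M06-2X/def2-TZVP//B3LYP-D3(BJ)/def2-SVP in the gas phase. The overall step carries a reaction energy of -3.3 kcal/mol in electronic energy between the separate, relaxed molecules of the two sides at M06-2X/def2-TZVP//B3LYP-D3(BJ)/def2-SVP in the gas phase. Set against B3LYP-D3(BJ)/def2-SVP, M06-2X/def2-TZVP//B3LYP-D3(BJ)/def2-SVP raises the barrier, counted from the separated molecules, by 7.3 kcal/mol, both in electronic energy in the gas phase.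

Finally we keep the basis set we just used and bring another functional. Here we write down a barrier of 61.1 kcal/mol in electronic energy above the separated molecules at ωB97M-V/def2-TZVP//B3LYP-D3(BJ)/def2-SVP in the gas phase. For the overall step we have a reaction energy of -5.9 kcal/mol in electronic energy between the separate, relaxed molecules of the two sides at ωB97M-V/def2-TZVP//B3LYP-D3(BJ)/def2-SVP in the gas phase. Set against B3LYP-D3(BJ)/def2-SVP, ωB97M-V/def2-TZVP//B3LYP-D3(BJ)/def2-SVP raises the barrier, counted from the separated molecules, by 6.2 kcal/mol, both in electronic energy in the gas phase.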